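Seeing `[C@@H:6]1([c:8]2c3cc(ccc3[nH]c2)F)CC(=NNC1=O)C.c12C(=O)[N:7]([O:9])C(c1cccc2)=O>>c1c2[c:8](c[nH]c2ccc1F)[C:6]1C(NN=C(C)C1)=O.c12ccccc1C([N:7]([OH:9])C2=O)=O`, the forecaster thought first that C6 was an unusually weak site. In kind, the step is a hydrogen atom transfer to the phthalimide N-oxyl radical. The forecaster reasoned that a radical at C6 would spread into the indole ring through C8 and into the adjacent lactam carbonyl. It also argued that the ring nitrogen and the electron-rich indole would suit the electrophilic oxyl, and that some charge transfer from the substrate to the radical should lower the barrier. The forecaster judged the new oxygen-hydrogen bond fairly strong and expected an exothermic step.

Other effects were expected to work against this. Flattening at C6 and rotation of the indole into conjugation would be only partly achieved at the transition state, and part of the radical stabilisation should not yet be felt there. The forecaster also reasoned that a contact between the two partners might have to loosen as the oxyl reached C6. Zero-point loss should lower the barrier a little.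

For the geometry, the forecaster reasoned that a symmetric transfer between carbon and oxygen would leave the carbon-hydrogen distance somewhat longer than the oxygen-hydrogen distance, since the latter bond is intrinsically the shorter. It expected the exothermic step to shift H6 back toward C6, and that shift should bring the two distances close to equality.

The energies come next. Gas-phase free energy (low modes treated after Grimme, at 298 K and 1 atm) is meant, counted from the two partners' complex. Behind both energies and geometries stands a neural network potential, OrbMol v2. The potential was built to copy ωB97M-V/def2-TZVPD. Every electronic energy includes a correction from a small network taught on similar steps at the potential's target DFT level.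

The computation finds a 17.4 kcal/mol barrier. The blind forecast of 11.0 kcal/mol for the barrier came out 6.4 kcal/mol too low. The step as a whole carries a -7.8 kcal/mol reaction energy between the minima at either end, with the products together as one complex. The start is one located arrangement of the partners, in one conformer, which need not be the lowest.

The geometries can now be set side by side. The link between C6 and the indole ring appears as C6-C8 measuring 1.50 Å in the path's first minimum, C6-C8 measuring 1.46 Å at the saddle and C6-C8 measuring 1.41 Å at the path's product end. On the oxyl side, the computed structures have N7-O9 measuring 1.25 Å in the path's first minimum, N7-O9 measuring 1.31 Å in the transition state and N7-O9 measuring 1.36 Å at the product end.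

The hydrogen in transit remains the central question. The bond that breaks shows C6-H6 at 1.10 Å at the path's reactant end and C6-H6 measuring 1.28 Å at the saddle. The forecast of 1.26 Å for C6-H6 proved 0.02 Å too short. The bond that forms to the oxyl oxygen shows H6-O9 at 0.97 Å at the product end and H6-O9 measuring 1.29 Å in the transition state. The guess of 1.28 Å for H6-O9 proved 0.01 Å too short. The correction enters the electronic energy only, and the thermal terms are the potential's own.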